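Bonds to make and break in `C[C:7](=[CH2:4])[CH-:1][N+:9](c1ccccc1)=[CH2:3]>>C[C:7]1=[CH:1][N:9](c2ccccc2)[CH2:3][CH2:4]1`: C3-C4 forms, and that is the one new bond.

As drawn, from left to right, this step is a 1,5-electrocyclisation of a C-vinyl azomethine ylide.

As drawn, no bond is lost outright. Left side: an open chain with a formal plus on N9 and a formal minus on C1, neutral overall. N9 carries a phenyl ring, is double-bonded to the methylene end C3 and single-bonded to C1. C1 bears one hydrogen and links N9 to C7. C7 carries a methyl group and is double-bonded to another methylene end, C4. Right side: a neutral ring of five atoms, running C7, C1, N9, C3, C4 and back to C7, with both formal charges gone. N9 is now a ring nitrogen with three single bonds, to C1, to C3 and to its phenyl ring. C3 and C4 are ring methylene groups joined to each other. C1-C7 rises to a double bond. N9-C3 drops to a single bond. C7-C4 drops to a single bond.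

By reaction energy is meant the difference between the reactant and the product, each at its lowest located minimum; the geometries come from B3LYP-D3(BJ)/def2-SVP and stay the same at both levels; the comparison is of electronic energies in the gas phase. This step's reaction energy is -45.4 kcal/mol at B3LYP-D3(BJ)/def2-SVP and -49.2 kcal/mol at ωB97M-V/def2-TZVP: the reaction energy shifts by -3.8 kcal/mol. Over 124 counted steps of this class, the median shift is -6.4 kcal/mol, with eight of ten between -8.1 kcal/mol and -3.9 kcal/mol; among those counted, this step lies over that span. Given a further step of the class, the class's rule gives that step's reaction energy at ωB97M-V/def2-TZVP as the one at B3LYP-D3(BJ)/def2-SVP less 6.4 kcal/mol, give or take 2.5 kcal/mol, as far as that span reaches from the median; it is the shift's spread that the margin measures: how near either level comes to the true value is another matter. Worked on this step, -45.4 kcal/mol less 6.4 kcal/mol makes -51.8 kcal/mol; the value computed at ωB97M-V/def2-TZVP is -49.2 kcal/mol, 2.6 kcal/mol away, outside the margin.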